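I start with what is drawn. The reactant is `C[C:4](=O)[C:5](=[O:9])/[C:1](N)=[CH:7]\[NH2:6]`. C4 is a ketone carbon. It carries a methyl group and an oxygen, and it is bonded to C5. C5 is a second carbonyl carbon, with O9 on it, and it is bonded to C1. C1 bears an amino group and is double-bonded to C7. C7 carries one hydrogen and the amino nitrogen N6.

Now the product, `C[C:4](=O)[CH:7]([C:1](N)=[C:5]=[O:9])[NH2:6]`. The acetyl group has moved. C4-C7 forms. C5-C4 breaks. C1-C7 drops to a single bond. C5-C1 rises to a double bond. C5 then holds two double bonds, one to C1 and one to O9. C4, C5, C1 and C7 are the four atoms that make the ring at the transition state.

What would one expect from the structures alone? The forecaster reasoned, mistakenly, that the lone pair on N6 should make C7 nucleophilic, when that lone pair in fact pushes electron density onto the far alkene carbon, C1. It reasoned that C4 should be electrophilic through its own oxygen and through the neighbouring carbonyl at C5. The forecaster concluded that C7 would attack C4 while C5-C4 was still largely intact, and that C5-C4 would lengthen only afterwards. The forecaster therefore expected C4-C7 to change before C5-C4. It expected a single transition state but a path in two distinguishable stages, formation and then rupture. The forecaster thought that the four-membered arrangement and the lost conjugation would both be costly, so the barrier should be high. The transition state was expected to be central.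

Now I walk the path. I need conventions before any number: what follows is electronic energy at B3LYP-D3(BJ)/def2-SVP in the gas phase wherever nothing else is named, with each barrier counted from the minimum at the reactant end of the path. Also, bond orders are Wiberg bond orders in the IAO basis and charges are IAO charges.

I look at the two carbon-carbon contacts of the migrating acetyl group. In the calculation, at 25% of the stretch of the path in which the bonds change the electronic energy at B3LYP-D3(BJ)/def2-SVP in the gas phase is 45.1 kcal/mol above the minimum at the reactant end of the path, with C4-C7 at 2.52 Å (bond order 0.07), C5-C4 at 1.56 Å (0.86).

Where is the top? The computed path has the transition state lies at 65% of the stretch of the path in which the bonds change. The climb to it comes out as a 76.8 kcal/mol barrier in electronic energy above the minimum at the reactant end of the path at B3LYP-D3(BJ)/def2-SVP in the gas phase. A single-point energy on the same geometries yields a 71.5 kcal/mol barrier in electronic energy above the minimum at the reactant end of the path at ωB97M-V/def2-TZVP//B3LYP-D3(BJ)/def2-SVP in the gas phase. On the height, the blind forecast of 36.0 kcal/mol for the barrier in electronic energy above the minimum at the reactant end of the path at B3LYP-D3(BJ)/def2-SVP in the gas phase was 40.8 kcal/mol too low.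

How do the two bonds stand at the saddle point? There, C4-C7 is further along than C5-C4 at the transition state. As to the sequence along the path, the blind forecast that C4-C7 would change before C5-C4 along the path stays open: the calculation does not settle it. The forecast that the transition state would be central holds: judged by how far the bond changes have come, the transition state is central.

I move on to the product end and look at the same two contacts again. Near the end, at 98% of the stretch of the path in which the bonds change the electronic energy at B3LYP-D3(BJ)/def2-SVP in the gas phase is 50.7 kcal/mol above the minimum at the reactant end of the path, with C4-C7 at 1.56 Å (bond order 0.91), C5-C4 at 2.26 Å (0.10).

One question is left, the shape of the path. Here the blind forecast that the path would run in two stages does not hold: the path runs in one stage.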